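At the reactant end of the path, before any bond has started to change, there stands one open chain of carbons with a cyclobutyl group on it. The reaction as drawn is `C[C:4](/[CH:2]=[C:6](/C1CCC1)[CH:7]=[CH2:8])=[C:3]=O>>C[C:4]1=[CH:2][C:6](C2CCC2)=[CH:7][CH2:8][C:3]1=O`, and the plain structures are `C=C/C(=C\C(C)=C=O)C1CCC1` on the left and `CC1=CC(C2CCC2)=CCC1=O` on the right.

The step drawn here, read from left to right, is a six-electron ring closure of a dienylketene to a cyclohexa-2,4-dienone.

What does the chain hold, atom by atom? C3 carries the oxygen and is doubly bonded to C4, which makes up the ketene unit. C4 carries a methyl group and is singly bonded to C2, a carbon with one hydrogen. C2 is doubly bonded to C6. C6 carries the cyclobutyl group and is singly bonded to C7. C7 has one hydrogen and is doubly bonded to C8, a methylene end. Six carbons thus run from C3 to C8, and these two ends are unbonded in the reactant.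

Which bond is new? The two ends of the chain join: C3-C8 forms, and it is the one new bond of the step. The product holds a six-membered ring. That ring runs from C3 through C4, C2, C6, C7 and C8 and back to C3.

What becomes of the five bonds along the chain? Each of them changes as drawn. C4-C2 rises to a double bond, and C6-C7 rises to a double bond. C3-C4 drops to a single bond, C2-C6 drops to a single bond, and C7-C8 drops to a single bond.

What do the reacting atoms bear in the product? C3 is now a ketone carbon: it keeps its oxygen and is bonded to C4 and C8. C4 keeps its methyl group, so the methyl-bearing carbon stands right next to C3. C2 and C7 keep one hydrogen each, and C8 keeps its two hydrogens as a ring methylene, with C7 as its neighbour. The cyclobutyl group stays on C6, three bonds from C3 either way round the ring, and none of the bonds inside that group changes.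

How far a bond has come means the share that it has made of its change in Wiberg bond order between the path's two ends; energies are electronic, at B3LYP-D3(BJ)/def2-SVP, in the gas phase, counted from the minimum at the reactant end of the path. 6.5 kcal/mol is the barrier, -35.0 kcal/mol the reaction energy. At the saddle point C3-C8 measures 2.23 Å (bond order 0.26).

The 138 steps of its class, computed alike, have a median of 27% for how far the forming bond has come at the saddle point, and eight of ten lie between 25% and 29%; here it is 26%: this step lies at the lower edge of that span, within a point of its end. These steps split at their median reaction energy, -29.2 kcal/mol: the more downhill half has its saddle points at a median of 25%, the other half at 28%: in this class the bonds have come less far at the saddle points of the more downhill steps; this step is of the more downhill half. From class to class: of the 159 classes computed alike, the third whose median reaction energies are the most downhill (-108.0 kcal/mol to -34.6 kcal/mol) has its classes' saddle points at a median of 26%, the middle third 39%, the third at the uphill end (-9.5 kcal/mol to +38.3 kcal/mol) 51%; this step's class, at -29.2 kcal/mol, is of the middle third; for related steps textbooks know this direction, the more downhill the earlier the saddle point, as the Hammond postulate. A next step of this step's class has 2 points to allow for around the class's median: eight of ten or more of its steps keep within that; less far the more downhill that next step is.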